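We start at the whiteboard with what sits on the reacting atoms. In `C1CC([C:4]([CH:1]=[C:7]=[O:3])=[O:8])C1` a four-membered carbon ring sits on C4, and C4 also carries the carbonyl oxygen O8. C1 joins C4 to the ketene carbon C7, and C7 bears O3. In `C[C:9]#[CH:10]` a methyl group sits on C9, and C10 carries one hydrogen. We draw the product as `C[c:9]1[c:7](=[O:3])[cH:1][c:4](C2CCC2)[o:8][cH:10]1`. Its new ring is six-membered. Walking round that ring, we meet O8, C4, C1, C7, C9 and C10. C1 and C10 each keep their one hydrogen in the drawing. The step drawn here, read from left to right, is a [4+2] cycloaddition of an alpha-oxoketene with an alkyne to a 4H-pyran-4-one. Two bonds form, O8-C10 and C7-C9.

What would we anticipate from these structures alone? One would expect C7 to be the strongest electrophilic site. The forecaster reasoned that the methyl group on C9 would push electron density into the alkyne. C7-C9 should then change before O8-C10. O8 should close onto C10 only once the carbon-carbon bond had pulled the two fragments together. The forecaster pictured a path in two stages through a single transition state. The forecaster reasoned that a formed carbon-carbon bond and a barely begun oxygen-carbon bond would put the saddle point central. The forecaster assumed that bending the alkyne would cost energy and that the electrophilic ketene would hold the barrier in check.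

Now we follow the path from the reactant end, one point at a time. Unless something else is named, an energy here is an electronic energy at B3LYP-D3(BJ)/def2-SVP in the gas phase, and a barrier is counted from the complex of the two partners. Bond orders are Wiberg bond orders in the IAO basis. We keep our eyes on O8 and C10, and on C7 and C9. 24% into the stretch of the path in which the bonds change, the electronic energy at B3LYP-D3(BJ)/def2-SVP in the gas phase stands at 20.6 kcal/mol above the complex of the two partners; O8-C10 is 2.25 Å long (bond order 0.13), C7-C9 is 2.25 Å long (0.21).

Where does the transition state lie? The transition state comes at 33% of the stretch of the path in which the bonds change. The blind forecast that the transition state would be central does not hold: judged by how far the bond changes have come at the transition state, 24% on average (under 40% early, over 60% late), the transition state is early; the per cent of the stretch says where it lies on the way, which is another measure.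

How high is the transition state? The calculation offers a barrier in electronic energy above the complex of the two partners at ωB97M-V/def2-TZVP//B3LYP-D3(BJ)/def2-SVP in the gas phase that comes to 28.4 kcal/mol. Beside it, the computed path has a barrier in electronic energy above the complex of the two partners at B3LYP-D3(BJ)/def2-SVP in the gas phase that comes to 21.5 kcal/mol. The blind forecast of 22.0 kcal/mol for the barrier in electronic energy above the complex of the two partners at B3LYP-D3(BJ)/def2-SVP in the gas phase was 0.5 kcal/mol too high, which counts as a hit.

Do the two new bonds change together or one after the other? C7-C9 reaches half of its change at 48% of the stretch of the path in which the bonds change, and O8-C10 reaches half of its change at 58% of that stretch. The blind forecast that C7-C9 would change before O8-C10 along the path has the numbers leaning in its favour: they put C7-C9 ahead, though not by enough on every measure for a firm call.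

Next, the shape of the path. The forecast that the path would run in two stages does not hold: the path has a single stage.

We return to the same four atoms, O8 and C10, C7 and C9. 50% into the stretch of the path in which the bonds change, the electronic energy at B3LYP-D3(BJ)/def2-SVP in the gas phase stands at 17.0 kcal/mol above the complex of the two partners; O8-C10 is 2.05 Å long (bond order 0.41), C7-C9 is 1.92 Å long (0.55). The point at 50% of that stretch is not the path's end: its energy stands 74.6 kcal/mol above the minimum at the product end of the path. The calculation assigns the step a reaction energy in electronic energy between the minima at the two ends of the path at B3LYP-D3(BJ)/def2-SVP in the gas phase that comes to -57.6 kcal/mol.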